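In `C1N(CCCC1)CC[N:9]1CCC(CC1)c1noc2cc(ccc21)F.[CH3:8][Br:5]>>Fc1ccc2c(c1)onc2[C@H]1CC[N@+:9](CCN2CCCCC2)([CH3:8])CC1.[Br-:5]`, N9 sits in a saturated ring and carries a two-carbon chain that ends at a second ring nitrogen. The same ring bears a fluorinated benzisoxazole on a carbon separated from N9 by two methylene groups. C8 is a methyl carbon bonded to Br5 and three hydrogens. N9-C8 forms and C8-Br5 breaks in the same step. The product side shows a quaternary N9 with a formal positive charge beside a bromide anion. In kind, the step is an SN2 attack on an alkyl halide by a tertiary amine.

From these structures the forecaster reasoned that two neutral molecules would have to become a cation and an anion with nothing around them to pay for the separation of charge. It reasoned that this cost would place the transition state above the reactants. A methyl carbon and a decent leaving group should ease that cost. The forecaster assumed that the remote benzisoxazole would do little to the nitrogen electronically. The forecaster judged that the large, polarisable substrate would stabilise the polar transition state by attraction. It expected this attraction to bring the barrier down further. For the geometry the forecaster reasoned that the ions could not be stabilised early, so the bromide would have to be pulled out strongly before charge separation paid off. It expected a transition state late in carbon-bromine stretching, with a forming nitrogen-carbon bond fairly advanced and longer than in the product.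

The calculation shows C8-Br5 of length 1.94 Å at the path's start and N9-C8 at 1.50 Å at the path's product end. The computed geometry has 1.97 Å for N9-C8 and 2.45 Å for C8-Br5 at the saddle point. The forecast of 2.05 Å for N9-C8 came out 0.08 Å too long. For the bond to bromine, the guess of 2.50 Å for C8-Br5 turned out 0.05 Å too long. Charges and Wiberg bond orders come from GFN2-xTB. The same geometry carries a bond order of 0.36 for N9-C8 in the transition structure and a bond order of 0.58 for C8-Br5.

Which partner gives up charge? The substrate has given up charge at the transition state, and the bromomethane has taken up charge at the saddle point.

How high does this saddle point stand? Behind both geometries and energies stands OrbMol v2 (a neural network potential). Barriers start from the isolated molecules, as gas-phase electronic energy, where nothing else is named. This step comes with a barrier of 21.2 kcal/mol. The blind guess of 15.0 kcal/mol for the barrier turned out 6.2 kcal/mol too low. The path was followed from a single initial conformer. The potential imitates ωB97M-V/def2-TZVPD.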